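In `COC(OC)/[CH:5]=[CH:2]/[CH2:1][S:4][C:7]#[N:8]>>COC(OC)[C@H:5]([CH:2]=[CH2:1])[N:8]=[C:7]=[S:4]`, the bond N8-C5 has to be made and the bond S4-C1 has to be broken.

The step drawn here, read from left to right, is a [3,3]-sigmatropic rearrangement of an allylic cyanate or thiocyanate to an isocyanate or isothiocyanate.

What is the molecule on the left? It is an open chain with a thiocyanate group at one end. C1, a methylene carbon, carries S4; S4 carries C7, and C7 is triple-bonded to N8. C1 is also joined to C2, which holds one hydrogen and is double-bonded to C5. C5 holds one hydrogen as well, and the groups on C2-C5 are drawn trans. The remaining substituent on C5 is a carbon bearing two methoxy groups and one hydrogen.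

What is the molecule on the right? It is an isothiocyanate whose nitrogen, N8, stands on C5. C5 now has four different substituents: N8, C2, its hydrogen and the carbon with the two methoxy groups. It is drawn as a stereocentre with one defined configuration. The methylene carbon C1 has become the end of a vinyl group.

Which drawn bonds between the reacting atoms change their order? C1-C2 rises to a double bond, and C2-C5 drops to a single bond. At the other end, C7-S4 rises to a double bond, and N8-C7 drops to a double bond.

A reaction energy is the difference between the reactant and the product, each at its lowest located minimum; the two levels differ in how the energy is computed, not in the structures: the geometries are those of B3LYP-D3(BJ)/def2-SVP; the energies are electronic, in the gas phase.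

This step's reaction energy reads -11.5 kcal/mol at B3LYP-D3(BJ)/def2-SVP and -3.8 kcal/mol at ωB97M-V/def2-TZVP; the shift is +7.7 kcal/mol.

For this class (378 counted steps), the shift has its median at +5.6 kcal/mol; +2.3 kcal/mol to +8.8 kcal/mol holds eight of ten; among those counted, this step lies inside that span.

With a further step of this class in hand, the reaction energy at ωB97M-V/def2-TZVP is estimated as the one at B3LYP-D3(BJ)/def2-SVP plus 5.6 kcal/mol, give or take 3.3 kcal/mol, that span's farthest reach from its median; such a margin covers the move from one level to the other and says nothing of the error left at the second.

For this step the rule yields -11.5 kcal/mol plus 5.6 kcal/mol, that is -5.9 kcal/mol; the calculation at ωB97M-V/def2-TZVP has -3.8 kcal/mol; the difference, 2.1 kcal/mol, is inside the margin.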